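Look at what sits on the reacting atoms in `O=C1CC[N+:1](=[CH2:3])[N-:9]1.C[C:7]#[C:5]C1CCC1>>C[C:7]1=[C:5](C2CCC2)[CH2:3][N:1]2CCC(=O)[N:9]21`. The step drawn here, read from left to right, is a 1,3-dipolar cycloaddition of an azomethine imine to an alkyne. One molecule, `[CH2:3]=[N+:1]1CCC(=O)[N-:9]1`, is a ring of five atoms: N1, N9, a carbonyl carbon and two methylene carbons. N1 carries the formal plus charge and holds C3, a methylene end, by a double bond outside the ring. N9 carries the formal minus charge and is bonded to the carbonyl carbon and to N1. The other molecule, `C[C:7]#[C:5]C1CCC1`, is an unsymmetrical internal alkyne: C7 carries a methyl group, C5 a cyclobutyl group, and a triple bond joins the two. Two bonds form: C3-C5 joins the methylene end to the carbon with the cyclobutyl group, and N9-C7 joins the minus-charged nitrogen to the carbon with the methyl group. C3-N1 drops to a single bond. C5-C7 is a double bond in the drawn product, `C[C:7]1=[C:5](C2CCC2)[CH2:3][N:1]2CCC(=O)[N:9]12`. New in that product is a further ring of five atoms, N1, C3, C5, C7 and N9, fused to the original ring along the nitrogen-nitrogen bond, and both formal charges are gone. B3LYP-D3(BJ)/def2-SVP for energies, geometries and harmonic frequencies alike, ideal gases at 298.15 K and 1 atm each; in this class two molecules meet at the saddle point, and barriers count from the separated molecules. Zero-point energy, thermal enthalpy and entropy all change on the way up; the first two changes, and minus the temperature times the third, make the electronic barrier a free energy of activation. This step shows 5.5 kcal/mol as electronic barrier and 20.8 kcal/mol in free energy, hence a correction of +15.3 kcal/mol. Taken alone the entropy term amounts to +14.7 kcal/mol; joining two freely moving molecules into one unit at the saddle point trades translation and rotation for vibration. +13.9 kcal/mol is the median correction over 392 of the class's steps, and +12.7 kcal/mol to +15.4 kcal/mol holds four in five of them; the step told here lies inside that range. An estimate for a further step of the class: its electronic barrier and 13.9 kcal/mol on top, give or take 1.5 kcal/mol; at least four counted steps in five bear that out. On this step the rule predicts 19.4 kcal/mol, the calculation finds 20.8 kcal/mol, 1.4 kcal/mol away, inside the margin.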